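`C[C:6]1(C)[O:7][CH:9]=[C:4]1Cl>>C[C:6](C)=[C:4](Cl)[CH:9]=[O:7]`

`C[C:6]1(C)[O:7][CH:9]=[C:4]1C(=O)C(F)(F)F>>C[C:6](C)=[C:4](C(=O)C(F)(F)F)[CH:9]=[O:7]`

Taken from left to right as drawn, the one reaction is a four-electron ring opening of a 2H-oxete and so is the other.

In the chloro member and the trifluoroacetyl member alike, the left-hand side is a four-membered ring of three carbon atoms and one oxygen atom. Its atoms run C6, O7, C9, C4 and back to C6; C6 carries two methyl groups, C9 carries a hydrogen atom, and C9 and C4 are joined by a double bond. The right-hand side of each member is an open-chain aldehyde. In both members the O7-C6 bond breaks and the ring is gone. The O7-C9 bond rises to a double bond, the C4-C6 bond rises to a double bond, and the C9-C4 bond drops to a single bond. The one group that differs stands on C4: a chlorine atom in the chloro member, and in the trifluoroacetyl member a carbonyl carbon bonded to C4 and carrying a trifluoromethyl group. On the left-hand side this group sits on a ring atom, C4, at the double bond to C9. On the right-hand side it sits on the same atom, now at the new double bond to C6. C6, one end of the broken bond, is a neighbour of C4; O7, its other end, is not.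

Right-hand side less left-hand side, taken between the reactant and the product, each at its lowest located minimum: that is either member's reaction energy; at neither level is a structure relaxed again: reactants and products stand as optimised at B3LYP-D3(BJ)/def2-SVP; lower means further towards the negative; at 1.0 kcal/mol or less apart, two reaction energies are too close to call; the four reaction energies are electronic energies, computed for the gas phase.

At B3LYP/def2-SVP the chloro member shows a reaction energy of -26.7 kcal/mol, the trifluoroacetyl member one of -12.3 kcal/mol; the difference comes to 14.4 kcal/mol, and the lower value belongs to the chloro member.

At B3LYP-D3(BJ)/def2-SVP the reaction energy of the chloro member is -27.1 kcal/mol and that of the trifluoroacetyl member -13.3 kcal/mol: the chloro member is lower in reaction energy by 13.8 kcal/mol.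

The trifluoroacetyl member's reaction energy less the chloro member's equals the energy of an exchange on paper, in which the trifluoroacetyl member's reaction runs forwards and the chloro member's backwards.

As the level changes, the chloro member's reaction energy shifts by -0.4 kcal/mol, the trifluoroacetyl member's by -1.0 kcal/mol; with its sign, the difference is +14.4 kcal/mol before and +13.8 kcal/mol after the change, 0.6 kcal/mol apart.

Within the class (368 counted pairs from 264 reactions), this change of level shifts a reaction energy by 0.6 kcal/mol and the difference within a pair by 0.3 kcal/mol, median sizes; in eight pairs out of ten the difference changes by at most 0.6 kcal/mol; for the 310 pairs that can be ranked at B3LYP/def2-SVP, the ranking at B3LYP-D3(BJ)/def2-SVP is the same in 297, reversed in none and too close to call in 13; this pair was itself counted.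

If a further pair from the class is to be judged, no correction is applied: the difference at B3LYP/def2-SVP is taken over at B3LYP-D3(BJ)/def2-SVP, and eight times out of ten that misses by 0.6 kcal/mol or less; of the 310 ranked pairs the ranking survives in 297; the 0.3 kcal/mol of a difference compares with 0.6 kcal/mol for a reaction energy on its own: at least double; whether either level is right in itself, these counts do not say.

Carried over unchanged, this pair's difference would be off by 0.6 kcal/mol, within the 0.6 kcal/mol allowed; at B3LYP/def2-SVP as at B3LYP-D3(BJ)/def2-SVP, the lower reaction energy belongs to the chloro member.

How often such an estimate holds was counted on some computed cases of the class; for further cases it may hold less often.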